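The question is which bonds change, and between which labelled atoms, in the step `C[C:2](/[CH:1]=[C:9](/c1ccccc1F)[CH:7]=[CH2:6])=[C:4]=O>>C[C:2]1=[CH:1][C:9](c2ccccc2F)=[CH:7][CH2:6][C:4]1=O`. As drawn, from left to right, this step is a six-electron ring closure of a dienylketene to a cyclohexa-2,4-dienone. The answer starts at the two ends of the open chain. One end is C4, the central carbon of the ketene, doubly bonded to the oxygen on one side and to C2 on the other. Next to it, C2 carries a methyl group and is joined by a single bond to C1, which bears one hydrogen. The other end is C6, a methylene end, doubly bonded to C7, which also bears one hydrogen. Between these two stretches stands C9, doubly bonded to C1, singly bonded to C7, and carrying an ortho-fluorophenyl group. The drawn configuration of the C1-C9 double bond places C2 and C7 on the same side of it. One new bond forms in this step: C4-C6 closes the chain into a ring of six carbons, C4, C2, C1, C9, C7 and C6. Along the chain, C4-C2 drops to a single bond and C2-C1 rises to a double bond. Likewise, C1-C9 drops to a single bond and C9-C7 rises to a double bond, while C7-C6 drops to a single bond. In the product, C4 is a ketone carbon flanked by C2 and C6, and C6 is a ring methylene. The barriers told here are electronic energies, all at B3LYP-D3(BJ)/def2-SVP; as its zero a barrier has the minimum at the reactant end of the path; nothing was optimised in a solvent model: the gas-phase geometries are kept, and the energy in such a model is computed on them as they are. This step has a barrier of 6.0 kcal/mol in the gas phase and one of 5.8 kcal/mol in a conductor-like polarizable continuum model of toluene, and the shift is -0.2 kcal/mol. Across the 67 steps counted in this class, the same change of medium shifts the barrier by -0.2 kcal/mol in the median, and by -0.3 kcal/mol to -0.1 kcal/mol in eight of ten; this step belongs to those counted and lies within that span. If a further step of this class is in question, take 0.2 kcal/mol off its barrier in the gas phase to estimate the one in the conductor-like model of toluene, plus or minus 0.1 kcal/mol (so far does the span reach from its median); the margin speaks of the shift alone and leaves open whether the continuum model is right. Put to this step, the rule gives 6.0 kcal/mol less 0.2 kcal/mol, or 5.8 kcal/mol: to the tenth the barrier computed in the conductor-like model of toluene; had nothing been taken off, 0.2 kcal/mol would lie between the two.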